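The bonds to be made and broken can be read from the drawing, `CCOC(=O)[C:2]1=[CH:5]CCC[C@@H:4]1[N:8]=[N+:1]=[N-:9]>>CCOC(=O)[C:2]1=[CH:4]CCC[C@H:5]1[N:9]=[N+:1]=[N-:8]`: N9-C5 forms and N8-C4 breaks. As drawn, from left to right, this step is a [3,3]-sigmatropic shift of an allylic azide (Winstein rearrangement). The two sides of this step are mirror images of one molecule, which a drawing without stereo marks does not show: the step is degenerate. Beyond those two bonds, C2-C5 drops to a single bond and C4-C2 rises to a double bond. The ring has six members as drawn. The ester group stands on C2, the atom joined to both C4 and C5. N8 stands on C4, N1 is the middle of the nitrogen chain, and N9 is its other end.

What has to be known about the transition state? The length of each of the two bonds comes straight away: the optimised structure has 2.15 Å for N9-C5 and 2.15 Å for N8-C4 at the transition state. For scale, the ends of the path offer N8-C4 at 1.49 Å at the reactant end of the path and N9-C5 at 1.49 Å at the product end of the path.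

Length is one measure; the next thing to ask for is bond order. For what follows, charges are IAO charges and bond orders are Wiberg bond orders in the IAO basis, at B3LYP-D3(BJ)/def2-SVP. The transition state shows an N9-C5 bond order of 0.32 at the transition state and an N8-C4 bond order of 0.32. What of the nitrogen chain between the two carbon ends? It has an N1-N9 bond order of 1.91 and an N8-N1 bond order of 1.90.

How far has each of the two main bonds come? N9-C5 has made 35% of its change in bond order, and N8-C4 has made 65% of its change in bond order. Where does that place the saddle point? The two forming and breaking bonds have made 50% of their change in bond order on average, and the saddle point is central. Which bond moves sooner along the path? Along the path N8-C4 changes before N9-C5. How many stages does the path have? The path has a single stage. Does charge build on N9 as it reaches C5? N9 carries a charge of -0.20 e on N9 at the reactant end of the path and a charge of -0.31 e on N9 at the transition state.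

Only now is the height worth asking about. For the energies, energies are given in free energy (low modes after Grimme, 1 M) at ωB97X-D/def2-SVP//B3LYP-D3(BJ)/def2-SVP in the gas phase, unless something else is named, and a barrier is counted from the reactant at its lowest located minimum. The passage of the azide group from C4 to C5 costs a barrier in free energy (low modes after Grimme, 1 M) above the reactant at its lowest located minimum at ωB97X-D/def2-SVP//B3LYP-D3(BJ)/def2-SVP in the gas phase that comes to 31.2 kcal/mol. And where does the step end? The two sides are separated by a 0.0 kcal/mol reaction energy in free energy (low modes after Grimme, 1 M) between the separate, relaxed molecules of the two sides at ωB97X-D/def2-SVP//B3LYP-D3(BJ)/def2-SVP in the gas phase.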